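Reactant end of the path, nothing changed yet: one open chain, and the step as drawn is `O=[N+]([O-])[C:7](/[CH:2]=[CH:8]/CCC[CH:9]=[CH2:5])=[CH2:1]>>O=[N+]([O-])[C:7]1=[CH:2][C@@H:8]2CCC[C@H:9]2[CH2:5][CH2:1]1`. As drawn, from left to right, this step is an intramolecular Diels-Alder reaction.

Reading the chain off the labels. C7 carries the nitro group and is double-bonded to the methylene end C1. C7 is also singly bonded to C2, and C2 is double-bonded to C8. From C8 a tether of three methylene groups runs to C9, and C9 is double-bonded to the methylene end C5. That makes three double bonds between carbons in the chain, and the tether ties the two reacting parts into one molecule.

Now the right-hand side. Two bonds form: C8-C9 and C1-C5. C2-C7 rises to a double bond, and it is the one double bond left between carbons. C8-C2, C7-C1 and C9-C5 each drop to a single bond. Walk the new ring: C7, C2, C8, C9, C5, C1, and back to C7. The product as drawn is a six-membered ring fused to a five-membered ring. C8 and C9 are the two carbons shared by the rings. The three tether carbons complete the five-membered ring. C1 and C5 become methylene groups joined to each other. The nitro group stays on C7, drawn the same on both sides: nitrogen formally positive, one oxygen formally negative.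

Conventions for these notes come next. Here the level is B3LYP-D3(BJ)/def2-SVP in the gas phase, energies are told in electronic energy and a barrier is measured from the minimum at the reactant end of the path, save where something else is named. Bond orders are Wiberg bond orders in the IAO basis.

The atoms to watch are C8 and C9 on one side, C1 and C5 on the other. 4% into the stretch of the path in which the bonds change, the electronic energy at B3LYP-D3(BJ)/def2-SVP in the gas phase stands at 8.3 kcal/mol above the minimum at the reactant end of the path; C8-C9 is 2.68 Å long (bond order 0.05), C1-C5 is 2.71 Å long (0.07).

Where does the transition state lie? The transition state is reached at 43% of the stretch of the path in which the bonds change. Judged by how far the bond changes have come at the transition state, 33% on average (under 40% early, over 60% late), the transition state is early; the per cent of the stretch says where it lies on the way, which is another measure. The path runs in one stage. At the saddle point the two rings meet at C8-C9, and the ring fusion there is trans.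

How high is the barrier? The calculation gives a 16.3 kcal/mol barrier above the minimum at the reactant end of the path, in electronic energy at B3LYP-D3(BJ)/def2-SVP in the gas phase. Beside it stands a 21.3 kcal/mol barrier above the minimum at the reactant end of the path, in electronic energy at ωB97M-V/def2-TZVP//B3LYP-D3(BJ)/def2-SVP in the gas phase.

Past the transition state, what do C8-C9 and C1-C5 look like? 77% into the stretch of the path in which the bonds change, the electronic energy at B3LYP-D3(BJ)/def2-SVP in the gas phase stands at 4.3 kcal/mol below the minimum at the reactant end of the path; C8-C9 is 1.97 Å long (bond order 0.73), C1-C5 is 1.77 Å long (0.88).

At 77% of that stretch the path is not yet at its end: the energy there lies 34.1 kcal/mol above the minimum at the product end of the path. The step as computed has a -38.4 kcal/mol reaction energy between the minima at the two ends of the path, in electronic energy at B3LYP-D3(BJ)/def2-SVP in the gas phase.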